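Of the four bonds that must change between these two molecules, which have moved by the time the system crosses its saddle point? The reaction as drawn is `FC(F)(F)[c:8]1nc[cH:9][n:5][n:6]1.COc1ccc([C:3]#[CH:7])cc1>>COc1ccc(-[c:3]2[cH:9]cn[c:8](C(F)(F)F)[cH:7]2)cc1.[N:5]#[N:6]`. The step drawn here, read from left to right, is a Diels-Alder reaction of a triazine or pyridazine with an alkyne in which dinitrogen leaves in the same kinetic step. From the saddle point the path followed at this level leads down to the aromatic ring and dinitrogen and passes the bicyclic adduct's geometry without stopping at a minimum.

Partner A is `FC(F)(F)[c:8]1nc[cH:9][n:5][n:6]1`, which bears N5, N6, C8 and C9, and partner B is `[CH:7]#[C:3]c1ccc(OC)cc1`, which bears C3 and C7. The ring of partner A has six atoms, among them the adjacent pair N5 and N6 and a third nitrogen, which stays in the product. C8 and C9 stand opposite each other in this ring. C8 carries the trifluoromethyl group and C9 carries hydrogen. In partner B, C3 and C7 are the two carbons of the triple bond: C3 carries the aryl ring with its methoxy group and C7 carries hydrogen. Reading the two sides of the drawing, C8-C7 forms and C9-C3 forms, while C8-N6 breaks and N5-C9 breaks, and N5 and N6 leave as dinitrogen. How long are these four bonds at the saddle point, and how far has each come? Which partner gives up electrons, and what does it cost to reach that shape?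

The optimised saddle point has C8-C7 at 2.02 Å and C9-C3 at 2.39 Å and C8-N6 at 1.39 Å and N5-C9 at 1.37 Å at the transition state. For the degree of change, charges are IAO charges and bond orders are Wiberg bond orders in the IAO basis, at B3LYP-D3(BJ)/def2-SVP. Among the new bonds, the bond order of C9-C3 at the transition state, 0.24, is smaller than that of C8-C7, 0.42. Among the old ones, the bond order of N5-C9 at the transition state, 1.32, is larger than that of C8-N6, 1.19. The two nitrogen atoms that leave are joined through N6-N5, with an N6-N5 bond order of 1.59 at the transition state, and the two alkyne carbons through C7-C3, with a C7-C3 bond order of 2.39. Across the whole set, on average the four forming and breaking bonds stand at 20% of their change in bond order, and this is an early transition state. As for the sequence, along the path C8-N6 lags behind C8-C7, and along the path C9-C3 changes before N5-C9. The path runs in two stages through a single transition state, with no minimum between them.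

Which partner supplies the electrons? Partner B has given up 0.13 e of charge at the transition state. Among the frontier orbitals, the gap from the HOMO of partner A to the LUMO of partner B at B3LYP-D3(BJ)/def2-SVP, 6.4 eV, is larger than the gap from the HOMO of partner B to the LUMO of partner A at B3LYP-D3(BJ)/def2-SVP, 3.1 eV.

How high is the climb to this point? Energies are given in electronic energy at ωB97M-V/def2-TZVP//B3LYP-D3(BJ)/def2-SVP in the gas phase and a barrier is counted from the separated molecules, unless something else is named. For this step the calculation gives a barrier that comes to 20.0 kcal/mol in electronic energy above the separated molecules at ωB97M-V/def2-TZVP//B3LYP-D3(BJ)/def2-SVP in the gas phase. What does it cost to bend each partner into shape? The electronic distortion energy of partner A at B3LYP-D3(BJ)/def2-SVP in the gas phase, 22.6 kcal/mol, is larger than that of partner B, 11.7 kcal/mol. The balance at the smaller basis is this: the 22.6 kcal/mol of electronic energy to distort partner A, the 11.7 kcal/mol of electronic energy to distort partner B and the electronic interaction energy of -19.1 kcal/mol between them add up to the barrier of 15.2 kcal/mol in electronic energy above the separated molecules at B3LYP-D3(BJ)/def2-SVP in the gas phase.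

And where does the step end? It closes with a reaction energy that comes to -105.7 kcal/mol in electronic energy between the separate, relaxed molecules of the two sides at ωB97M-V/def2-TZVP//B3LYP-D3(BJ)/def2-SVP in the gas phase.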